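In `CC(C)(C)c1co[c:1]([N:6]=[N+:9]=[N-:2])[n:5]1>>CC(C)(C)c1co[c:1]2[n:6][n:9][n:2][n:5]12`, C1 carries the azide chain N6, N9, N2 and is bonded to the ring oxygen and to the ring nitrogen N5. The carbon on the other side of N5 carries the tert-butyl group. N5-N2 is the new bond, and it closes a second ring onto the first.

As drawn, from left to right, this step is an azide-tetrazole ring closure.

What should these groups do to the closure? The forecaster reasoned that the ring oxygen would pull electron density from C1 and N5. It reasoned that the lone pair on N5 would then be less available to reach toward N2. That should raise the barrier somewhat. The forecaster expected the tert-butyl group to press against the new ring, since N2 would lie right beside the carbon that bears it. That pressure should be felt at the transition state and mainly in the product. It should tip the balance toward the open azide. The forecaster concluded that both effects should push the barrier up a little and that the closure should end slightly uphill.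

How high is the climb to the saddle point? Unless something else is named, an energy here is an electronic energy at ωB97M-V/def2-TZVP on geometries from B3LYP-D3(BJ)/def2-SVP in the gas phase, and a barrier is counted from the reactant at its lowest located minimum. The calculation arrives at a barrier in electronic energy above the reactant at its lowest located minimum at ωB97M-V/def2-TZVP//B3LYP-D3(BJ)/def2-SVP in the gas phase that comes to 26.6 kcal/mol. The blind forecast of 23.0 kcal/mol for the barrier in electronic energy above the reactant at its lowest located minimum at ωB97M-V/def2-TZVP//B3LYP-D3(BJ)/def2-SVP in the gas phase lies 3.6 kcal/mol under the calculated value.

What becomes of that figure as the kind of energy changes? Zero-point energy is the vibrational energy that a molecule keeps even at its lowest vibrational level. Including it brings a barrier in electronic energy with zero-point energy above the reactant at its lowest located minimum at ωB97M-V/def2-TZVP//B3LYP-D3(BJ)/def2-SVP in the gas phase that comes to 26.1 kcal/mol. Enthalpy comes next, with a barrier in enthalpy above the reactant at its lowest located minimum at ωB97M-V/def2-TZVP//B3LYP-D3(BJ)/def2-SVP in the gas phase that comes to 25.5 kcal/mol. The step then shows a barrier in free energy (harmonic, 1 atm) above the reactant at its lowest located minimum at ωB97M-V/def2-TZVP//B3LYP-D3(BJ)/def2-SVP in the gas phase that comes to 27.1 kcal/mol. Treating the low modes separately gives a barrier in free energy (low modes after Grimme, 1 atm) above the reactant at its lowest located minimum at ωB97M-V/def2-TZVP//B3LYP-D3(BJ)/def2-SVP in the gas phase that comes to 26.9 kcal/mol. The change of standard state remains, and it yields a barrier in free energy (harmonic, 1 M) above the reactant at its lowest located minimum at ωB97M-V/def2-TZVP//B3LYP-D3(BJ)/def2-SVP in the gas phase that comes to 27.1 kcal/mol. The same change with the low modes treated separately yields a barrier in free energy (low modes after Grimme, 1 M) above the reactant at its lowest located minimum at ωB97M-V/def2-TZVP//B3LYP-D3(BJ)/def2-SVP in the gas phase that comes to 26.9 kcal/mol.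

From where is the count made? The path has a starting point of its own at its reactant end, and there the calculation records a barrier in electronic energy above the minimum at the reactant end of the path at ωB97M-V/def2-TZVP//B3LYP-D3(BJ)/def2-SVP in the gas phase that comes to 26.6 kcal/mol.

Where does the step lead?

The closure has a reaction energy of 7.0 kcal/mol in electronic energy between the minima at the two ends of the path at ωB97M-V/def2-TZVP//B3LYP-D3(BJ)/def2-SVP in the gas phase.

The geometry level gives a reaction energy of 12.7 kcal/mol in electronic energy between the minima at the two ends of the path at B3LYP-D3(BJ)/def2-SVP in the gas phase.

The calculation also shows a reaction energy of 7.0 kcal/mol in electronic energy between the separate, relaxed molecules of the two sides at ωB97M-V/def2-TZVP//B3LYP-D3(BJ)/def2-SVP in the gas phase.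

The blind forecast of 2.0 kcal/mol for the reaction energy in electronic energy between the separate, relaxed molecules of the two sides at ωB97M-V/def2-TZVP//B3LYP-D3(BJ)/def2-SVP in the gas phase lies 5.0 kcal/mol under the calculated value.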